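Exam question: for the step `C[c:5]1[n:9][c:7](C)[c:2](C)[o:8]1>>C[C:5]1=[N:9][C:7]1(C)[C:2](C)=[O:8]`, which bonds change, in what order do they change, and how high is the barrier?

A methyl group sits on each of C5, C7 and C2. In the reactant, C5 is bonded to N9 and O8, C7 is bonded to N9 and C2, and O8 is also bonded to C2. The reactant is drawn as a five-membered ring. The product is drawn with a three-membered ring. That ring holds C5, N9 and C7, and C2 hangs on C7 as a ketone carbon bearing O8. Comparing the two drawings, the new bond C5-C7 forms and C5-O8 breaks. C2-O8 rises to a double bond and C2-C7 drops to a single bond.

The forecaster reasoned that giving up the delocalised five-membered ring for a three-membered one would cost a great deal. It expected the transition state to lie closer to the product side, with the new C5-C7 bond already substantially formed. The forecaster expected C5-O8 to loosen first, giving an open fragment with C5 held on N9. Only then should C5 close onto C7. The bond breaking and the bond forming would thus be distinct phases on the path. The forecaster reasoned that the barrier would be set largely by this ring opening and by the cost of the whole step.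

Now the calculation. For the energies, unless something else is named, an energy here is an electronic energy at B3LYP-D3(BJ)/def2-SVP in the gas phase, and a barrier is counted from the minimum at the reactant end of the path. Bond orders are Wiberg bond orders in the IAO basis. The atoms to watch along the path are C5, C7 and O8. 2% into the stretch of the path in which the bonds change, the electronic energy at B3LYP-D3(BJ)/def2-SVP in the gas phase stands at 21.8 kcal/mol above the minimum at the reactant end of the path; C5-C7 is 2.15 Å long (bond order 0.03), C5-O8 is 1.50 Å long (0.96).

Where does the transition state lie? The transition state comes at 66% of the stretch of the path in which the bonds change. The blind forecast that the transition state would be late does not hold: the two forming and breaking bonds have made 60% of their change in bond order at the transition state, on average: by that measure (under 40% early, over 60% late) it is central; where it lies on the way, in per cent of the stretch, is another measure. At the transition state, C5-C7 is less advanced than C5-O8.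

How high is the barrier? The calculation gives an 82.6 kcal/mol barrier in electronic energy above the minimum at the reactant end of the path at ωB97M-V/def2-TZVP//B3LYP-D3(BJ)/def2-SVP in the gas phase. Beside it stands an 83.0 kcal/mol barrier in electronic energy above the minimum at the reactant end of the path at B3LYP-D3(BJ)/def2-SVP in the gas phase. The blind forecast of 66.0 kcal/mol for the barrier in electronic energy above the minimum at the reactant end of the path at B3LYP-D3(BJ)/def2-SVP in the gas phase was 17.0 kcal/mol too low.

Do C5-O8 and C5-C7 change together or one after the other? C5-O8 is half changed at 27% of the stretch of the path in which the bonds change, and C5-C7 is half changed at 74% of that stretch. On the sequence, the blind forecast that C5-O8 would change before C5-C7 along the path holds: along the path C5-O8 changes before C5-C7. Then the shape of the path: the forecast that the path would run in two stages does not hold: along the path the bonds change in one stage.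

The bond to look at next is C5-C7. 74% into the stretch of the path in which the bonds change, the electronic energy at B3LYP-D3(BJ)/def2-SVP in the gas phase stands at 81.0 kcal/mol above the minimum at the reactant end of the path; C5-C7 is 1.90 Å long (bond order 0.48), C5-O8 is 2.29 Å long (0.13).

The point at 74% of that stretch is not the path's end: its energy stands 38.9 kcal/mol above the minimum at the product end of the path. The step carries a 42.1 kcal/mol reaction energy in electronic energy between the minima at the two ends of the path at B3LYP-D3(BJ)/def2-SVP in the gas phase.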